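Bonds to make and break in this step, as drawn: `c1c[n:6][c:7]([N:9]=[N+:4]=[N-:2])cc1C1OCCO1>>c1c[n:6]2[n:2][n:4][n:9][c:7]2cc1C1OCCO1`. As drawn, from left to right, this step is an azide-tetrazole ring closure. The one bond to make is N6-N2, and as drawn no bond has to break. The reactant is a pyridine ring carrying two substituents. N6 is the ring nitrogen, bonded to C7 on one side and to a ring carbon bearing hydrogen on the other. C7 carries the azide group through N9, and the azide chain runs N9, N4, N2. N4 is the central nitrogen, drawn with a formal plus charge and with double bonds to both N9 and N2. N2 is the terminal nitrogen, drawn with a formal minus charge and bonded to N4 alone. C7-N9 is drawn as a single bond, and N4-N2 is drawn as a double bond. The other substituent is a dioxolane ring, five-membered with two oxygens, joined through the carbon between those oxygens to the ring carbon para to N6. One ring carbon bearing hydrogen separates that position from C7. The dioxolane ring holds none of the atoms N6, C7, N9, N4 or N2. The azide stands on the carbon next to N6, and the chain N6, C7, N9, N4, N2 has five atoms, so joining its two ends closes a ring. In the product, N6-N2 closes a new five-membered ring of four nitrogens and one carbon, fused to the six-membered ring at N6 and C7. C7-N9 and N4-N2 are both edges of that new ring. N6 now bears three ring bonds, N2 sits between N4 and N6, and the formal charges of the azide are gone. Both barriers are electronic energies in the gas phase, counted from the reactant at its lowest located minimum, on geometries from B3LYP-D3(BJ)/def2-SVP. This step's barrier is 21.0 kcal/mol at B3LYP/def2-SVP and 20.4 kcal/mol at B3LYP-D3(BJ)/def2-SVP: it moves by -0.6 kcal/mol. In its class, 355 steps computed alike, the same change comes to -0.6 kcal/mol in the median and to between -1.0 kcal/mol and -0.5 kcal/mol in eight of ten: this step lies inside that span. What to allow for on a next step of this class computed alike: 0.4 kcal/mol around the barrier at B3LYP/def2-SVP with the class's median added, as in eight of ten or more of these steps. For this step the sum is 20.4 kcal/mol and the barrier at B3LYP-D3(BJ)/def2-SVP 20.4 kcal/mol: 0.0 kcal/mol apart, within the allowance.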